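`C=[C:6]1[C:4](=O)[O:9][C:3]1(C)C`

Two methyl groups stand on C3, an exocyclic methylene group stands on C6 and a carbonyl oxygen stands on C4 in the reactant of `C=[C:6]1[C:4](=O)[O:9][C:3]1(C)C>>C=[C:6]=[C:3](C)C.O=[C:4]=[O:9]`. In this step, as in every member of its class, a carbon-carbon bond breaks, a carbon-oxygen bond breaks, a carbon-carbon single bond becomes a double bond and a carbon-oxygen single bond becomes a double bond; the members are steps that start from one molecule, all from two public data sets and recomputed here. In the steps of one class the same bonds change and the same ones share an atom; the members have at most 9 non-hydrogen atoms. The reactant is a beta-lactone with an exocyclic double bond: a four-membered ring of C3, C6, C4 and O9, in which C4 is the carbonyl carbon of the ester group and O9 its ring oxygen. C3 is the saturated ring carbon, and C6 is an alkene carbon bonded to both C3 and C4. Two ring bonds on opposite sides break, C4-C6 between the alkene carbon and the carbonyl carbon, and C3-O9 between the saturated carbon and the ester oxygen; they share no atom. C3-C6 rises to a double bond, and C4-O9 rises to a double bond. At the saddle point the reacting atoms C3, C4, C6 and O9 form a ring of four atoms. One molecule gives two: an allene, in which C6 now bears a double bond to C3 and a second to its methylene carbon, and carbon dioxide, in which C4 bears two double bonds to oxygen. Barriers from the minimum at the reactant end of the path, in electronic energy, in the gas phase, on geometries optimised at B3LYP-D3(BJ)/def2-SVP. At B3LYP/def2-SVP this step's barrier is 40.5 kcal/mol, at B3LYP-D3(BJ)/def2-SVP 39.8 kcal/mol: a move by -0.7 kcal/mol. In its class, 99 steps computed alike, the same change comes to -0.5 kcal/mol in the median and to between -0.8 kcal/mol and -0.2 kcal/mol in eight of ten: this step lies inside that span. Take the barrier at B3LYP/def2-SVP of a next step computed alike and add the median of its class; the barrier at B3LYP-D3(BJ)/def2-SVP should lie within 0.3 kcal/mol of that: the sum lay that near in eight of ten or more of the steps counted. If nothing is added, this step's barrier at B3LYP/def2-SVP is 0.7 kcal/mol off the one at B3LYP-D3(BJ)/def2-SVP; with the median added the sum reads 40.0 kcal/mol and misses by 0.2 kcal/mol: within the allowance. This step belongs to the 99 steps counted.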